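The forecaster could see the two drawn reactants, the product, the list of bonds that change, and the level and medium asked about; it saw no energy, no length and no bond order from the calculation. The reaction is `Br[C:3]([CH:2]=[CH2:6])=[CH2:1].[CH2:9]=[O:8]>>Br[C:3]1=[CH:2][CH2:6][O:8][CH2:9][CH2:1]1`. As drawn, one reactant is a chain of four carbon atoms, C1, C3, C2 and C6, with bromine on C3, and the other is a carbonyl compound of one carbon atom, C9, and one oxygen atom, O8. In the names used below, partner A is `[CH2:6]=[CH:2][C:3](=[CH2:1])Br`, which bears C1, C2, C3 and C6, and partner B is `[CH2:9]=[O:8]`, which bears O8 and C9. Two new bonds appear in the product: C1-C9 forms and C6-O8 forms, so a ring closes. The product `Br[C:3]1=[CH:2][CH2:6][O:8][CH2:9][CH2:1]1` is a six-membered ring with one oxygen atom in it. In the drawn structures C3-C2 rises to a double bond. C1-C3 drops to a single bond, C2-C6 drops to a single bond, and C9-O8 drops to a single bond.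

From these structures the forecaster reasoned toward four quantities. The forecaster thought that the empty frontier orbital of the carbonyl compound is concentrated on its carbon atom. It reasoned that the new carbon-carbon contact should therefore be the tighter of the two at the saddle point, and that the carbon-oxygen contact should be noticeably longer. The forecaster argued that the lone pairs on oxygen would repel the approaching chain end and that the carbonyl double bond would be costly to open. The barrier was therefore expected to lie somewhat above that of an all-carbon addition of a simple chain of this kind. The forecaster judged that bromine would make its carrier a little less nucleophilic, and it expected this to push the barrier up a little further. The forecaster assumed that the reaction would release energy, though less than an all-carbon counterpart would. On the look of the saddle point, it concluded that the structure should be central, neither close to the reactants nor close to the product.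

The geometry comes before the energies. For the carbon-carbon contact, the optimised saddle point has C1-C9 measuring 2.01 Å at the transition state, against C1-C9 measuring 1.53 Å at the product end of the path. The blind forecast of 2.05 Å for C1-C9 at the transition state is 0.04 Å longer than the calculated value and counts as a hit. For the contact to oxygen, the same structure shows C6-O8 measuring 2.10 Å, and the finished ring has C6-O8 measuring 1.41 Å at the product end of the path. On this second distance, the blind forecast of 2.35 Å for C6-O8 at the transition state is 0.25 Å longer than the calculated value.

How far the bonding has come is a separate question from distance, and it needs a definition: bond orders are Wiberg bond orders in the IAO basis and charges are IAO charges, at B3LYP-D3(BJ)/def2-SVP. Among the two new bonds, the bond order of C1-C9 at the transition state, 0.48, is larger than that of C6-O8, 0.32. The four bonds that only change their order can be read at the same point. In partner A the computed values are C1-C3 with a bond order of 1.40 at the transition state, C3-C2 with a bond order of 1.37 and C2-C6 with a bond order of 1.52. In partner B the carbonyl bond appears as C9-O8 with a bond order of 1.48. As a single measure of progress, on average the two forming bonds stand at 40% of their change in bond order. As to where the saddle point lies along the way, the blind forecast that the transition state would be central does not hold: this is an early transition state.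

Electron density also moves between the two molecules: partner A has given up 0.19 e of charge at the transition state. The frontier orbitals of the separate molecules give the direction, for the gap from the HOMO of partner A to the LUMO of partner B at B3LYP-D3(BJ)/def2-SVP, 5.5 eV, is smaller than the gap from the HOMO of partner B to the LUMO of partner A at B3LYP-D3(BJ)/def2-SVP, 6.1 eV.

What remains is the height of the climb. A convention is needed here: what follows is electronic energy at ωB97M-V/def2-TZVP on geometries from B3LYP-D3(BJ)/def2-SVP in the gas phase wherever nothing else is named, with each barrier counted from the separated molecules. The cost can be divided between bending the two molecules and letting them interact, and in that division the 24.0 kcal/mol of electronic energy to distort partner A, the 10.8 kcal/mol of electronic energy to distort partner B and the electronic interaction energy of -18.4 kcal/mol between them add up to the barrier of 16.4 kcal/mol in electronic energy above the separated molecules at B3LYP-D3(BJ)/def2-SVP in the gas phase. The reaction as a whole comes out with a -33.1 kcal/mol reaction energy in electronic energy between the separate, relaxed molecules of the two sides at ωB97M-V/def2-TZVP//B3LYP-D3(BJ)/def2-SVP in the gas phase. For the saddle point itself the calculation gives a barrier of 21.7 kcal/mol in electronic energy above the separated molecules at ωB97M-V/def2-TZVP//B3LYP-D3(BJ)/def2-SVP in the gas phase. The blind forecast of 25.0 kcal/mol for the barrier in electronic energy above the separated molecules at ωB97M-V/def2-TZVP//B3LYP-D3(BJ)/def2-SVP in the gas phase lies 3.3 kcal/mol over the calculated value.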